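The forecaster could see the drawn structures of both molecules and of the product, the list of bonds that change, and the method to be used. It could see no energy, no distance and no bond order. Everything it said about the saddle point had to come from the drawings.

What do the drawings show? In the naming used from here on, partner A is `CO[c:9]1[cH:4][cH:5]o[cH:3]1`, which bears C3, C4, C5 and C9, and partner B is `CC[CH:7]=[O:1]`, which bears O1 and C7. The labelled reaction is `CO[c:9]1[cH:4][cH:5]o[cH:3]1.CC[CH:7]=[O:1]>>CC[C@H:7]1[C@H:5]2O[C@H:3]([C:9](OC)=[CH:4]2)[O:1]1`. Partner A is a five-membered ring with one oxygen atom, and C3 and C5 are the two carbons next to that oxygen. The methoxy group stands on C9, which is bonded to C3 and to C4. Partner B carries an ethyl group on its carbonyl carbon C7. In the product, C5-C7 forms and C3-O1 forms, so a new ring closes across partner A. The bond C4-C9 rises to a double bond, and C7-O1 drops to a single bond. The reacting atoms make up a ring of six atoms at the transition state, and the arrangement treated is the exo one.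

Which of the two new bonds did the forecaster picture as the tighter one at the saddle point? The forecaster reasoned, mistakenly, that the methoxy group pushes electron density through the conjugated carbons toward C5, whereas a donor on C9 in fact enriches C3. It thought of C7 as the electrophilic end of the carbonyl group. From this it expected the contact between C5 and C7 to be the shorter one, and it expected the contact between C3 and O1 to stay clearly stretched. The forecaster argued that the carbonyl oxygen, rich in lone pairs, should be the weaker partner for a ring carbon.

How high did it set the barrier? The forecaster reasoned that partner A would have to give up the stabilisation of its conjugated ring. It judged a plain aliphatic aldehyde, lacking any acid to help it, to be a weak reaction partner. It also expected a penalty for bringing two molecules into one.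

Where along the way did it place the saddle point? The forecaster thought the bicyclic product would be only weakly stabilised, so it expected a transition state that is central.

Now the geometry. For the carbon-carbon contact, the optimised saddle point has a C5-C7 distance of 1.88 Å at the transition state, against a C5-C7 distance of 1.57 Å at the product end of the path. The blind forecast of 2.05 Å for C5-C7 at the transition state was 0.17 Å too long.

The carbon-oxygen contact comes next. Here the same structure shows a C3-O1 distance of 2.02 Å, and the path ends with a C3-O1 distance of 1.44 Å at the product end of the path. On this second distance, the blind forecast of 2.40 Å for C3-O1 at the transition state was 0.38 Å too long.

How far have the bonds changed at that point? A word on definitions is needed: bond orders are Wiberg bond orders in the IAO basis and charges are IAO charges, at B3LYP-D3(BJ)/def2-SVP. By this count, C5-C7 has made 62% of its change in bond order at the transition state, and C3-O1 has made 40% of its change in bond order. The analysis also yields a synchronicity of 0.78 at the transition state, and the path runs in one stage. For the pair, the two forming bonds have made 51% of their change in bond order on average at the transition state. As to the place of the saddle point along the path, the blind forecast that the transition state would be central holds: the transition state is central.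

What passes between the two molecules at that point? In the computed charges, partner A has given up 0.29 e of charge at the transition state.

What does it cost to get there? The convention comes before any energy: the level is ωB97M-V/def2-TZVP//B3LYP-D3(BJ)/def2-SVP in the gas phase and the energies are given in free energy (low modes after Grimme, 1 M), unless something else is named; a barrier is counted from the separated molecules. Bending the two molecules into shape takes 29.1 kcal/mol of electronic energy to distort partner A into its transition-state shape at B3LYP-D3(BJ)/def2-SVP in the gas phase and 22.5 kcal/mol of electronic energy to distort partner B into its transition-state shape at B3LYP-D3(BJ)/def2-SVP in the gas phase. Set against these stands an electronic interaction energy of -26.1 kcal/mol between the two distorted partners at the transition state at B3LYP-D3(BJ)/def2-SVP in the gas phase. The product side is reached with a reaction energy of 12.9 kcal/mol in free energy (low modes after Grimme, 1 M) between the separate, relaxed molecules of the two sides at ωB97M-V/def2-TZVP//B3LYP-D3(BJ)/def2-SVP in the gas phase.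

The height of the saddle point remains. The calculation arrives at a barrier in free energy (low modes after Grimme, 1 M) above the separated molecules at ωB97M-V/def2-TZVP//B3LYP-D3(BJ)/def2-SVP in the gas phase that comes to 40.4 kcal/mol. The blind forecast of 32.0 kcal/mol for the barrier in free energy (low modes after Grimme, 1 M) above the separated molecules at ωB97M-V/def2-TZVP//B3LYP-D3(BJ)/def2-SVP in the gas phase was 8.4 kcal/mol too low.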